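`Br[C:4]#[N+:8][O-:1].C[C@H](Br)[CH:7]=[O:9]`

Which bonds have to be made and which broken among C4, N8, O1, C7 and O9 in `Br[C:4]#[N+:8][O-:1].C[C@H](Br)[CH:7]=[O:9]>>C[C@H](Br)[C@H:7]1[O:1][N:8]=[C:4](Br)[O:9]1`?

As drawn, from left to right, this step is a 1,3-dipolar cycloaddition of a nitrile oxide to a carbonyl group.

Two bonds form: C4-O9 and O1-C7. Nothing is drawn as breaking outright. C4-N8 drops from a triple bond to a double bond, and O9-C7 drops to a single bond. O1 and N8 are joined by a single bond as drawn on both sides of the arrow.

What are the two molecules? The nitrile oxide `[O-:1][N+:8]#[C:4]Br` is a short unbranched chain: bromine on C4, then N8 with a formal positive charge, then O1 with a formal negative charge. The aldehyde `C[C@H](Br)[CH:7]=[O:9]` has its carbonyl group in C7 and O9. C7 also carries a hydrogen and a side chain, whose carbon bears bromine, a methyl group and a hydrogen and is drawn with a defined configuration.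

Which end of the nitrile oxide meets which end of the carbonyl group? The carbon end, C4, takes the carbonyl oxygen O9. The oxygen end, O1, takes the carbonyl carbon C7.

What is new in the product `C[C@H](Br)[C@H:7]1[O:1][N:8]=[C:4](Br)[O:9]1`? A ring runs through C7, O1, N8, C4 and O9, and the formal charges are gone. C4 keeps its bromine and now bears O9 as well. C7 now bears two ring oxygens beside its hydrogen and side chain, and it is a new stereocentre. The side chain keeps the configuration drawn for it in the aldehyde.

Barriers from the separated molecules, in electronic energy, in the gas phase, on geometries optimised at B3LYP-D3(BJ)/def2-SVP.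

From B3LYP/def2-SVP to B3LYP-D3(BJ)/def2-SVP this step's barrier goes from 13.1 kcal/mol to 7.3 kcal/mol: by -5.8 kcal/mol. Among the 47 steps of its class computed alike the median move is -5.5 kcal/mol; between -6.6 kcal/mol and -4.8 kcal/mol lie eight of ten: this step lies inside that span. A next step of this class computed alike: its barrier at B3LYP/def2-SVP plus the class's median, give or take 1.1 kcal/mol, is what to expect at B3LYP-D3(BJ)/def2-SVP: it held in eight of ten or more of these steps. On this step itself 13.1 kcal/mol with the median added gives 7.6 kcal/mol, 0.3 kcal/mol from the 7.3 kcal/mol at B3LYP-D3(BJ)/def2-SVP: within that allowance; taken as it is, the barrier at B3LYP/def2-SVP misses that at B3LYP-D3(BJ)/def2-SVP by 5.8 kcal/mol; this step is one of the 47 steps counted.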